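How do the bonds change in `CC(C)O[C:8](=[O:1])[CH:2]=[C:10]=[O:7].CO[C:3]#[CH:9]>>CO[c:3]1[o:1][c:8](OC(C)C)[cH:2][c:10](=[O:7])[cH:9]1`, and how far along its path does the saddle point of this step lie?

Two bonds have to be made: O1-C3, from the carbonyl oxygen of the ester group to the alkyne carbon that carries the methoxy group, and C10-C9, from the central carbon of the ketene to the alkyne carbon that carries a hydrogen. The step drawn here, read from left to right, is a [4+2] cycloaddition of an alpha-oxoketene with an alkyne to a 4H-pyran-4-one.

Let us take the partners one at a time. In the ketene `CC(C)O[C:8](=[O:1])[CH:2]=[C:10]=[O:7]`, the cumulated unit runs from C2 through C10 to O7: C2 is double-bonded to C10, and C10 is double-bonded to O7. C2 bears one hydrogen and is also bonded to C8. C8 is the carbon of an ester group: it holds O1 as its carbonyl oxygen, and its other oxygen carries an isopropyl group. The triple bond of the alkyne `[CH:9]#[C:3]OC` joins C3 and C9. C3 bears a methoxy group, and C9 bears one hydrogen.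

Now follow the atoms into the product `CO[c:3]1[cH:9][c:10](=[O:7])[cH:2][c:8](OC(C)C)[o:1]1`. The chain O1, C8, C2, C10 of the ketene supplies four ring atoms, and C9 and C3 of the alkyne supply two, so the product has a six-membered ring. Its atoms run O1, C8, C2, C10, C9, C3 and back to O1. O1-C3 closes the ring at one end of the chain, and C10-C9 closes it at the other.

Write the ring with alternating bonds, and the remaining changes can be read off. C8-C2 rises to a double bond. O1-C8 drops to a single bond, and O1 becomes the ring oxygen. C2-C10 drops to a single bond. C3-C9 drops to a double bond. O7 stays on C10 as a carbonyl oxygen outside the ring.

The groups at the reacting atoms stay where they are. The isopropoxy group remains on C8 and the methoxy group on C3, and these two ring carbons stand on either side of O1. Each of them thus carries two oxygens, O1 and the oxygen of its own group. C2 and C9 keep their hydrogens and stand on either side of C10. Every atom of the two reactants stands in the product.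

How far a bond has come means the share that it has made of its change in Wiberg bond order between the path's two ends; energies are electronic, at B3LYP-D3(BJ)/def2-SVP, in the gas phase, counted from the complex of the two partners. The barrier comes to 11.5 kcal/mol, the reaction energy to -50.7 kcal/mol. The saddle point has O1-C3 at 2.69 Å (bond order 0.02) and C10-C9 at 2.03 Å (bond order 0.35). 17%: so far, on the mean, the two forming bonds have come at the saddle point; over 244 steps of the class, computed alike, the median is 24%, and the middle eight tenths run from 15% to 27%: this step lies inside that span. Halved at the median of their reaction energies, -58.4 kcal/mol, these steps show a median of 23% at the saddle points of the more downhill half and of 25% in the other half: in this class the bonds have come less far at the saddle points of the more downhill steps; this step is of the less downhill half. From class to class: of the 154 classes computed alike, the third whose median reaction energies are the most downhill (-108.0 kcal/mol to -35.0 kcal/mol) has its classes' saddle points at a median of 26%, the middle third 39%, the third at the uphill end (-10.0 kcal/mol to +38.3 kcal/mol) 51%; this step's class, at -58.4 kcal/mol, is of the first third; for related steps textbooks know this direction, the more downhill the earlier the saddle point, as the Hammond postulate. In 0 of every 100 steps of this step's class the bond that stands in O1-C3's place is further along at the saddle point than the one in C10-C9's, in 67 the other way round; in 33 the two are level or no call can be made; in this step C10-C9 is the further along. In this step's class the bonds have come within 9 points of the class's median in eight of ten or more of the steps: so much to allow for on a next step of the class; less far the more downhill that next step is.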